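I start with the ring of atoms in which the bonds change. I trace it through `CC(C)C[C:6]([N:2](C)[CH2:8][CH:3]=[CH2:7])=[CH2:1]`: C1, C6, N2, C8, C3, C7. That is a chain of six atoms, with C1 at one end and C7 at the other. The product is `CC(C)C/[C:6](=[N:2]\C)[CH2:1][CH2:7][CH:3]=[CH2:8]`.

I go bond by bond. C1-C7 forms. N2-C8 breaks. C6-N2 rises to a double bond. C8-C3 rises to a double bond. C1-C6 drops to a single bond. C3-C7 drops to a single bond. One bond forms, one breaks, four change their order. The allyl group leaves nitrogen and arrives on carbon, turned end for end. The isobutyl group on C6 and the methyl group on N2 keep their places and take no part.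

At the saddle point the reacting atoms form a ring of six atoms, and its shape is a chair. That saddle point and the minima on both sides of it were optimised at B3LYP-D3(BJ)/def2-SVP. Every other level here is a single point on those geometries.

Now I need energies, and a convention for them: unless something else is named, an energy here is an electronic energy at B3LYP-D3(BJ)/def2-SVP in the gas phase, and a barrier is counted from the reactant at its lowest located minimum.

How high is the barrier at the geometry's own level? The calculation finds a barrier in electronic energy above the reactant at its lowest located minimum at B3LYP-D3(BJ)/def2-SVP in the gas phase that comes to 36.8 kcal/mol. What does the step return? It comes with a -6.2 kcal/mol reaction energy in electronic energy between the separate, relaxed molecules of the two sides at B3LYP-D3(BJ)/def2-SVP in the gas phase.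

How far does the number differ from level to level? I take the levels by name, beginning with those that share the first part of the name.

The Pople-type basis set comes next. Here going from B3LYP-D3(BJ)/def2-SVP to B3LYP-D3(BJ)/6-31G(d)//B3LYP-D3(BJ)/def2-SVP, in electronic energy in the gas phase, lowers the barrier, counted from the reactant at its lowest located minimum, by 2.7 kcal/mol. The result is a barrier in electronic energy above the reactant at its lowest located minimum at B3LYP-D3(BJ)/6-31G(d)//B3LYP-D3(BJ)/def2-SVP in the gas phase that comes to 34.1 kcal/mol. Beside it stands a -8.3 kcal/mol reaction energy in electronic energy between the separate, relaxed molecules of the two sides at B3LYP-D3(BJ)/6-31G(d)//B3LYP-D3(BJ)/def2-SVP in the gas phase.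

Then the triple-zeta level. Here going from B3LYP-D3(BJ)/def2-SVP to B3LYP-D3(BJ)/def2-TZVP//B3LYP-D3(BJ)/def2-SVP, in electronic energy in the gas phase, lowers the barrier, counted from the reactant at its lowest located minimum, by 1.3 kcal/mol. I note a barrier in electronic energy above the reactant at its lowest located minimum at B3LYP-D3(BJ)/def2-TZVP//B3LYP-D3(BJ)/def2-SVP in the gas phase that comes to 35.5 kcal/mol. The two sides are separated by a -7.0 kcal/mol reaction energy in electronic energy between the separate, relaxed molecules of the two sides at B3LYP-D3(BJ)/def2-TZVP//B3LYP-D3(BJ)/def2-SVP in the gas phase.

One level remains, with another name in both parts. What does it make of the same saddle point? For this one, going from B3LYP-D3(BJ)/def2-SVP to ωB97X-D/6-311+G(d,p)//B3LYP-D3(BJ)/def2-SVP, in electronic energy in the gas phase, raises the barrier, counted from the reactant at its lowest located minimum, by 4.3 kcal/mol. On the same geometries I get a barrier in electronic energy above the reactant at its lowest located minimum at ωB97X-D/6-311+G(d,p)//B3LYP-D3(BJ)/def2-SVP in the gas phase that comes to 41.1 kcal/mol. For the step as a whole I write down a -7.9 kcal/mol reaction energy in electronic energy between the separate, relaxed molecules of the two sides at ωB97X-D/6-311+G(d,p)//B3LYP-D3(BJ)/def2-SVP in the gas phase.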